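The case is a small bicyclic ether, `C#C[C@@:3]12C[O:7][C@@H:2]1C2`, and its drawn structure is worth reading closely. C3 is a quaternary carbon. It carries the ethynyl group, a methylene group that leads on to O7, a second methylene group, and C2. C2 is bonded to O7, to C3, to that second methylene group and to H2. C3, C2 and the second methylene carbon make up a three-membered ring, while C3, the oxygen-side methylene carbon, O7 and C2 make up a four-membered ring, so C3-C2 is the bond shared by the two rings.

In the product, `C#C[C@@H:3]1C[O+:7]=[C-:2]C1`, the shared bond is gone and a single five-membered ring remains. C3 now bears the former H2 beside the ethynyl group. C2 has no hydrogen, is drawn with a negative formal charge, and is joined to a positively charged O7 by a bond drawn double. Three events as drawn make up the change: C3-H2 forms, C2-H2 breaks, and C3-C2 breaks. C2-O7 gains double-bond character. C3, C2 and H2 form a three-membered ring at the transition state, and C2-O7 lies outside it.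

Several questions are open. How high does the path go? Where in the stretch of bond change does the transition state lie? Where does H2 stand between its two carbons there, and what remains of the ring bond at that point? What does the molecule look like at the product end?

Two conventions come in ahead of the numbers. For the energies, unless something else is named, an energy here is an electronic energy at B3LYP-D3(BJ)/def2-SVP in the gas phase, and a barrier is counted from the minimum at the reactant end of the path. For the electronic descriptors, the bond orders are of Wiberg's kind, in the IAO basis and the charges are IAO charges.

On the shape of the profile, the path has a single stage. As to location, the transition state lies at 49% of the stretch of the path in which the bonds change, and judged by how far the bond changes have come, the transition state is central. What matters at this point is the triangle of C3, C2 and H2, with the hydrogen between the two carbons: 49% into the stretch of the path in which the bonds change, the electronic energy at B3LYP-D3(BJ)/def2-SVP in the gas phase stands at 59.8 kcal/mol above the minimum at the reactant end of the path; C3-H2 is 1.36 Å long (bond order 0.44), C2-H2 is 1.41 Å long (0.45), C3-C2 is 1.91 Å long (0.42).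

For each bond the midpoint of its change can be given separately: C3-C2 is half changed at 47% of the stretch of the path in which the bonds change, C2-H2 is half changed at 48% of that stretch, and C3-H2 is half changed at 50% of that stretch.

The height of the path is then a barrier in electronic energy above the minimum at the reactant end of the path at B3LYP-D3(BJ)/def2-SVP in the gas phase that comes to 59.8 kcal/mol. A single-point energy on the same geometries yields a barrier in electronic energy above the minimum at the reactant end of the path at ωB97M-V/def2-TZVP//B3LYP-D3(BJ)/def2-SVP in the gas phase that comes to 59.2 kcal/mol.

What remains is the product end, where the things to look at are the distance of H2 from C2 and the separation of the two carbons that once shared a ring bond: 99% into the stretch of the path in which the bonds change, the electronic energy at B3LYP-D3(BJ)/def2-SVP in the gas phase stands at 36.7 kcal/mol above the minimum at the reactant end of the path; C3-H2 is 1.11 Å long (bond order 0.86), C2-H2 is 2.06 Å long (0.03), C3-C2 is 2.14 Å long (0.07).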